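Question: in `C/[N+:8]([O-:5])=[CH:4]/C#N.N#C[C:1]#[C:6]C#N>>C[N:8]1[O:5][C:6](C#N)=[C:1](C#N)[C@H:4]1C#N`, which bonds change between the labelled atoms, and what is new in the product?

In the left-hand molecule, N8 carries a methyl group, and C4, joined to N8 by a double bond, carries a cyano group and one hydrogen. O5 is bonded to N8 alone. In the right-hand molecule, C1 and C6 are joined by a triple bond, and each carries one cyano group. The step drawn here, read from left to right, is a 1,3-dipolar cycloaddition of a nitrone to an alkyne.

The nitrone offers three reacting atoms in a row: C4, N8 and O5. As drawn, N8 bears a formal positive charge and O5 a formal negative charge. The alkyne offers two reacting atoms, C1 and C6, and it is symmetric as drawn: each carbon bears the same group, and the labels record which carbon meets which end of the nitrone.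

Two bonds form. The new bond C4-C1 joins the carbon end of the nitrone to one alkyne carbon, and the new bond O5-C6 joins its oxygen end to the other. C4-N8 drops to a single bond. C1-C6 drops to a double bond. The methyl group and the three cyano groups take no part in these changes.

The product holds a new ring through N8, O5, C6, C1 and C4, and neither N8 nor O5 bears a formal charge any more. C4 now bears its hydrogen, its cyano group and the new link to C1, and it is drawn as a stereocentre with a defined configuration.

Both barriers count from the separated molecules, at B3LYP-D3(BJ)/def2-SVP in the gas phase, with geometries and harmonic frequencies of that level; in this class two molecules meet at the saddle point. Zero-point energy is what a molecule's vibrations keep at absolute zero; a barrier takes in its change from starting point to saddle point. This reaction's barrier: 8.7 kcal/mol in electronic energy, 9.3 kcal/mol with zero-point energy; the correction is +0.6 kcal/mol. 203 reactions of the class are counted: their median correction is +1.1 kcal/mol, and four of five run from +0.8 kcal/mol to +1.4 kcal/mol. Adding 1.1 kcal/mol to the electronic barrier of each of these reactions gave the one with zero-point energy to within 0.3 kcal/mol in at least four cases in five: the margin to keep. Here: 8.7 kcal/mol plus 1.1 kcal/mol makes 9.8 kcal/mol, against 9.3 kcal/mol computed: 0.5 kcal/mol apart, outside the margin.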